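`CC(=O)c1ccc([C:4]2=[C:8](Cl)[C:3](=[O:6])[C:1](=[O:5])[O:2]2)cc1>>CC(=O)c1ccc([C:4]([C:8](Cl)=[C:3]=[O:6])=[O:2])cc1.[C-:1]#[O+:5]`

`CC(C)C[C:4]1=[C:8](Cl)[C:3](=[O:6])[C:1](=[O:5])[O:2]1>>CC(C)C[C:4]([C:8](Cl)=[C:3]=[O:6])=[O:2].[C-:1]#[O+:5]`

As drawn, from left to right, either reaction is a loss of carbon monoxide from a furan-2,3-dione to an alpha-oxoketene.

In both reactions the same five-membered ring reacts, made up of O2, C1, C3, C8 and C4. C1 carries the exocyclic oxygen O5 and C3 carries the exocyclic oxygen O6, and these two carbonyl carbons are bonded to each other. C8 bears the chlorine and is joined to C4 by the ring's double bond. Two bonds break: O2-C1 and C1-C3. No bond forms as drawn. C1 departs with O5 as carbon monoxide, drawn with a triple bond between the two atoms. In the open chain that remains, O2-C4 rises to a double bond, C8-C4 drops to a single bond, and C3-C8 rises to a double bond, so C8, C3 and O6 make up the ketene unit, with the chlorine on C8.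

The one group that is changed sits on C4. In the 4-acetylphenyl member it is a benzene ring joined to C4 through one ring carbon, with an acetyl group para to that attachment. In the isobutyl member it is a branched chain of four carbons joined to C4 through its methylene carbon. C4 is an atom of neither breaking bond; it is bonded directly to O2, one end of O2-C1. Each member gives carbon monoxide and an alpha-oxoketene in which C4 is a ketone carbon bearing the changed group.

Electronic energy and the gas phase hold for every barrier here; at 1.0 kcal/mol or less a gap counts as too close to call; the two barriers have one kind of zero: the reactant at its lowest located minimum; the geometries come from B3LYP-D3(BJ)/def2-SVP for both levels.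

At B3LYP-D3(BJ)/def2-SVP the barrier is 35.0 kcal/mol for the 4-acetylphenyl member and 31.3 kcal/mol for the isobutyl member: the two lie 3.7 kcal/mol apart, and the isobutyl member has the lower barrier.

At ωB97M-V/def2-TZVP one finds a barrier of 32.6 kcal/mol for the 4-acetylphenyl member and of 31.4 kcal/mol for the isobutyl member; between the two lies a gap of 1.2 kcal/mol, the isobutyl member being the lower.

The barriers move by -2.4 kcal/mol for the 4-acetylphenyl member and by +0.1 kcal/mol for the isobutyl member between B3LYP-D3(BJ)/def2-SVP and ωB97M-V/def2-TZVP; with its sign, as the isobutyl member's barrier less the 4-acetylphenyl member's, the gap reads -3.7 kcal/mol and then -1.2 kcal/mol: a move of 2.5 kcal/mol.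

Across 345 counted pairs of 238 reactions in this class, a barrier's move has a median size of 0.7 kcal/mol, a gap's move one of 0.5 kcal/mol, and eight of ten gaps move by no more than 1.9 kcal/mol; 196 of the pairs have a gap that is called at B3LYP-D3(BJ)/def2-SVP: at ωB97M-V/def2-TZVP the order is kept in 171 of these, turned round in 2 and too close to call in 23; this pair is one of those counted.

Turning to a further pair of the class, what the gap is at B3LYP-D3(BJ)/def2-SVP serves as the estimate at ωB97M-V/def2-TZVP, and 1.9 kcal/mol is what eight of ten keep within; a barrier by itself moves by 0.7 kcal/mol in the median, more than a gap (0.5 kcal/mol) but less than twice as far; these numbers leave aside how near either level comes to the truth.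

With 2.5 kcal/mol, the move of this pair's gap lies beyond the 1.9 kcal/mol that eight of ten keep; and the order stands: the lower barrier is the isobutyl member's at B3LYP-D3(BJ)/def2-SVP and at ωB97M-V/def2-TZVP.

How often such an estimate holds was counted on some computed cases of the class; for further cases it may hold less often.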